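`O=[C:6]=[CH:1]F.CC(C(C)C)=[C:4]=[O:7]`

What has to happen at C1-C4, C6-O7, C1-C6 and C4-O7 in `O=[C:6]=[CH:1]F.CC(C(C)C)=[C:4]=[O:7]>>C/C(C(C)C)=[C:4]1/[C@H:1](F)[C:6](=O)[O:7]1`, and how high is the barrier of this step? As drawn, from left to right, this step is a [2+2] cycloaddition of two ketenes to a 4-alkylidene beta-lactone (the diketene type).

C1-C4 and C6-O7 have to be made, and these are the two bonds that form. No bond breaks as drawn: C1-C6 drops to a single bond, and C4-O7 drops to a single bond.

One partner is fluoroketene, `O=[C:6]=[CH:1]F`. Its chain of two cumulated double bonds runs from an unlabelled oxygen through C6 to C1. C6 is the middle carbon of that chain, and C1 at its end bears one fluorine and one hydrogen.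

The other partner, `CC(=[C:4]=[O:7])C(C)C`, is a ketene too. Here C4 is the middle carbon: it is double-bonded to O7 and to an unlabelled carbon that bears a methyl group and an isopropyl group.

Both partners are open chains, neither holds a ring, and neither carries a formal charge. Each ketene gives up one of its two double bonds to the new skeleton. Fluoroketene offers its carbon-carbon double bond, and the other ketene offers its carbon-oxygen double bond. The two remaining double bonds stand untouched in the drawing.

The product, `C/C(=[C:4]1\[O:7][C:6](=O)[C@H:1]1F)C(C)C`, holds a new four-membered ring in which C4 is linked to C1, C1 to C6, C6 to O7, and O7 to C4. In that ring C1 bears its fluorine and hydrogen and is a stereocentre as drawn. C6 bears the carbonyl oxygen of the lactone, O7 is the ring oxygen, and C4 bears the alkylidene double bond outside the ring.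

Counted from the separated molecules; in this class two molecules meet at the saddle point; all at B3LYP-D3(BJ)/def2-SVP, geometries and harmonic frequencies too, as ideal gases at 298.15 K and 1 atm each. From electronic to Gibbs free energy a barrier adds three changes: zero-point energy, thermal enthalpy, and entropy times minus the temperature. In electronic energy 12.4 kcal/mol, in free energy 25.8 kcal/mol: this reaction's correction comes to +13.4 kcal/mol. By itself the entropy term is +12.9 kcal/mol: two molecules that moved freely are one unit at the saddle point, and that motion is now vibration. Over 272 counted reactions of the class: a median of +14.0 kcal/mol, +13.1 kcal/mol to +14.9 kcal/mol for four in five; here it lies inside that range. What to try on a further reaction of the class: add 14.0 kcal/mol, allow a margin of 0.9 kcal/mol; at least four cases in five stayed inside that. Here: 26.4 kcal/mol by the sum, 25.8 kcal/mol by the calculation: 0.6 kcal/mol apart, inside the margin.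

How often such an estimate holds was counted on some computed cases of the class; for further cases it may hold less often.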